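`C[C:9](C)=[S+:2][O-:7].CO/[CH:6]=[CH:3]/C=O`

The ring of five atoms in which the bonds change runs C9, S2, O7, C3, C6 and back to C9. I write the reaction down: `C[C:9](C)=[S+:2][O-:7].CO/[CH:6]=[CH:3]/C=O>>CO[C@@H:6]1[C:9](C)(C)[S:2][O:7][C@H:3]1C=O`. As drawn, from left to right, this step is a 1,3-dipolar cycloaddition of a sulfine (a thiocarbonyl oxide) to an alkene. On the left, C9 carries two methyl groups and a double bond to S2. S2 bears the positive formal charge and O7, on S2, the negative one. In the partner, C6 carries a methoxy group, C3 an aldehyde group, and C6-C3 is a double bond. C9-C6 is a new bond. O7-C3 is a new bond. Two bonds form. C9-S2 drops to a single bond. C6-C3 drops to a single bond. The formal charges are gone in the product. The transition state in the calculation is exo, with the aldehyde carbonyl group s-cis to the reacting C6-C3 double bond.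

Now I ask about the climb to this one saddle point. Which number do I call the barrier? How far does it move when the kind of energy changes? How far when only the level of theory changes?

I need a reference first. Energies are given in electronic energy at ωB97M-V/def2-TZVP//B3LYP-D3(BJ)/def2-SVP in the gas phase, unless something else is named, and a barrier is counted from the separated molecules. I start from the bare electronic energy, where the calculation has a barrier in electronic energy above the separated molecules at ωB97M-V/def2-TZVP//B3LYP-D3(BJ)/def2-SVP in the gas phase that comes to 29.8 kcal/mol.

Next I write a barrier in electronic energy with zero-point energy above the separated molecules at ωB97M-V/def2-TZVP//B3LYP-D3(BJ)/def2-SVP in the gas phase that comes to 30.8 kcal/mol. Going from electronic energy to electronic energy with zero-point energy at B3LYP-D3(BJ)/def2-SVP in the gas phase moves the barrier, counted from the separated molecules, by 1.0 kcal/mol, which counts as about the same.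

The enthalpy of activation is the difference in enthalpy between the saddle point and the separated molecules, with zero-point energy, thermal energy and the pressure-volume term included. For this kind I get a barrier in enthalpy above the separated molecules at ωB97M-V/def2-TZVP//B3LYP-D3(BJ)/def2-SVP in the gas phase that comes to 30.2 kcal/mol. Going from electronic energy to enthalpy at B3LYP-D3(BJ)/def2-SVP in the gas phase moves the barrier, counted from the separated molecules, by 0.4 kcal/mol, which counts as about the same.

I note a barrier in free energy (harmonic, 1 atm) above the separated molecules at ωB97M-V/def2-TZVP//B3LYP-D3(BJ)/def2-SVP in the gas phase that comes to 44.4 kcal/mol. Going from electronic energy to free energy (harmonic, 1 atm) at B3LYP-D3(BJ)/def2-SVP in the gas phase raises the barrier, counted from the separated molecules, by 14.5 kcal/mol. Now the low modes. I write a barrier in free energy (low modes after Grimme, 1 atm) above the separated molecules at ωB97M-V/def2-TZVP//B3LYP-D3(BJ)/def2-SVP in the gas phase that comes to 44.7 kcal/mol. The standard state is what remains. In the harmonic treatment I have a barrier in free energy (harmonic, 1 M) above the separated molecules at ωB97M-V/def2-TZVP//B3LYP-D3(BJ)/def2-SVP in the gas phase that comes to 42.5 kcal/mol. With the low-mode treatment I have a barrier in free energy (low modes after Grimme, 1 M) above the separated molecules at ωB97M-V/def2-TZVP//B3LYP-D3(BJ)/def2-SVP in the gas phase that comes to 42.8 kcal/mol.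

Now I keep the same geometries and turn to the level of theory. With the saddle point and the minima on both sides kept as optimised at B3LYP-D3(BJ)/def2-SVP, the barrier in electronic energy above the separated molecules in the gas phase comes to 16.9 kcal/mol at B3LYP-D3(BJ)/def2-SVP, 28.2 kcal/mol at B3LYP-D3(BJ)/def2-TZVP, 27.0 kcal/mol at PBE0-D3(BJ)/def2-TZVP, 26.0 kcal/mol at ωB97X-D/6-311+G(d,p) and 29.8 kcal/mol at ωB97M-V/def2-TZVP. I take the shifts one at a time. Set against B3LYP-D3(BJ)/def2-SVP, B3LYP-D3(BJ)/def2-TZVP//B3LYP-D3(BJ)/def2-SVP raises the barrier, counted from the separated molecules, by 11.2 kcal/mol, both in electronic energy in the gas phase. Then, set against B3LYP-D3(BJ)/def2-SVP, PBE0-D3(BJ)/def2-TZVP//B3LYP-D3(BJ)/def2-SVP raises the barrier, counted from the separated molecules, by 10.1 kcal/mol, both in electronic energy in the gas phase. And, set against B3LYP-D3(BJ)/def2-SVP, ωB97X-D/6-311+G(d,p)//B3LYP-D3(BJ)/def2-SVP raises the barrier, counted from the separated molecules, by 9.0 kcal/mol, both in electronic energy in the gas phase.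

Where does the step lead? The step has a reaction energy in electronic energy between the minima at the two ends of the path at B3LYP-D3(BJ)/def2-SVP in the gas phase that comes to -14.3 kcal/mol. It also has a reaction energy in electronic energy between the minima at the two ends of the path at ωB97M-V/def2-TZVP//B3LYP-D3(BJ)/def2-SVP in the gas phase that comes to -11.5 kcal/mol.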